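`CCC/[N:2]=[CH:1]/[CH:8]=[CH:6]\[O:3][C:5](C)=O`

The structures as drawn carry a propyl group on N2 and an acetyl group on O3: `CCC/[N:2]=[CH:1]/[CH:8]=[CH:6]\[O:3][C:5](C)=O>>CCC[N:2](/[CH:1]=[CH:8]\[CH:6]=[O:3])[C:5](C)=O`. As drawn, from left to right, this step is a 1,5-shift of an acyl group from oxygen to nitrogen. The reactant is an imine: N2 is doubly bonded to C1 and bears the propyl group and no hydrogen, while C1 bears one hydrogen and is joined to C8. C8 is doubly bonded to C6, and C6 carries O3, the oxygen of an enol acetate. C5 is the carbonyl carbon of the acetyl group, with a methyl group and a doubly bonded oxygen of its own. In the step, the O3-C5 bond breaks and the N2-C5 bond forms, as C5 passes from O3 to N2. Along the chain, N2-C1 drops to a single bond, C1-C8 rises to a double bond, C8-C6 drops to a single bond, and C6-O3 rises to a double bond. The product is an amide at N2, whose nitrogen also carries an unsaturated chain that ends in the aldehyde carbon C6. Every barrier is taken from the reactant at its lowest located minimum; the level is B3LYP-D3(BJ)/def2-SVP throughout, and the kind of energy is electronic; nothing was optimised in a solvent model: the gas-phase geometries are kept, and the energy in such a model is computed on them as they are. For this step the calculation gives a barrier of 10.9 kcal/mol in the gas phase and of 9.5 kcal/mol in a conductor-like polarizable continuum model of acetonitrile; that makes a shift of -1.4 kcal/mol. In the class as counted, 155 steps, a median shift of -1.8 kcal/mol is found, and a span of -2.9 kcal/mol to -0.5 kcal/mol for eight of ten; this step, itself counted, lies within that span. If a further step of this class is in question, take 1.8 kcal/mol off its barrier in the gas phase to estimate the one in the conductor-like model of acetonitrile; the margin on that is 1.3 kcal/mol, the farthest that the span runs from its median; such a margin leaves the continuum model's own error aside; with 1.3 kcal/mol of margin on 1.8 kcal/mol, eight cases of ten share the sign of the shift, while its size runs from -2.9 kcal/mol to -0.5 kcal/mol. This step's barrier by the rule is 10.9 kcal/mol less 1.8 kcal/mol, which is 9.1 kcal/mol, and the calculation in the conductor-like model of acetonitrile has 9.5 kcal/mol; the two lie 0.4 kcal/mol apart, inside the margin; the barrier in the gas phase, left as it is, lies 1.4 kcal/mol from the value computed in the conductor-like model of acetonitrile.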